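Question: how does the ring contraction of `O=c1cc[nH]cn1` to `O=C=C[C@@H]1N=CN1` run along its path, where does its transition state lie, and how high is its barrier?

The labelled reaction is `c1[nH][cH:3][cH:1][c:8](=[O:9])[n:6]1>>C1=[N:6][C@@H:3]([CH:1]=[C:8]=[O:9])N1`. In the reactant all reacting atoms but O9 are members of the one ring of the molecule. C8 is the carbonyl carbon; it bears O9 and is bonded to the ring nitrogen N6 on one side and to C1 on the other. C1 carries one hydrogen and is joined to C3, which also carries one hydrogen and has the ring nitrogen with its own hydrogen as its other neighbour. In the product C3 sits in a four-membered ring with both nitrogens, and C1, C8 and O9 hang from it as a chain of cumulated double bonds. Reading one drawing against the other, C3-N6 forms and C8-N6 breaks. The reacting atoms N6, C8, C1 and C3 make up a ring of four atoms at the transition state.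

What would one expect from these structures alone? The forecaster reasoned that the product should lie high above the flat, delocalised reactant, since it holds a small ring and a ketene unit. The forecaster concluded that such a costly step should have a transition state late on the path. It reasoned that a shift of nitrogen across three carbons would lack an easy electronic route, so the barrier was expected to be much above that of an ordinary pericyclic step. On the sequence, the forecaster argued that N6 would be held away from C3 while the amide bond is intact, so that C8-N6 should lengthen ahead of the closure of C3-N6. The forecaster expected one continuous stage with one transition state and no plateau.

Now the path itself, with two conventions settled beforehand. For the energies, what follows is electronic energy at B3LYP-D3(BJ)/def2-SVP in the gas phase wherever nothing else is named, with each barrier counted from the minimum at the reactant end of the path. For the bonds, bond orders are Wiberg bond orders in the IAO basis.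

The place to look at near the top of the profile is the pair of bonds at N6: 25% into the stretch of the path in which the bonds change, the electronic energy at B3LYP-D3(BJ)/def2-SVP in the gas phase stands at 100.5 kcal/mol above the minimum at the reactant end of the path; C3-N6 is 1.98 Å long (bond order 0.52), C8-N6 is 1.58 Å long (0.78). For the top itself the calculation gives a barrier of 100.6 kcal/mol in electronic energy above the minimum at the reactant end of the path at B3LYP-D3(BJ)/def2-SVP in the gas phase. On the same geometry the calculation gives a barrier of 100.7 kcal/mol in electronic energy above the minimum at the reactant end of the path at ωB97M-V/def2-TZVP//B3LYP-D3(BJ)/def2-SVP in the gas phase. On the height: the blind forecast of 78.0 kcal/mol for the barrier in electronic energy above the minimum at the reactant end of the path at B3LYP-D3(BJ)/def2-SVP in the gas phase came out 22.6 kcal/mol too low.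

Where on the path does this top stand? On that question, the blind forecast that the transition state would be late does not hold: judged by how far the bond changes have come, the transition state is central.

Beyond the top, the thing to watch is again what N6 holds on to, now with the four-membered ring in view: 76% into the stretch of the path in which the bonds change, the electronic energy at B3LYP-D3(BJ)/def2-SVP in the gas phase stands at 72.6 kcal/mol above the minimum at the reactant end of the path; C3-N6 is 1.50 Å long (bond order 0.95), C8-N6 is 1.97 Å long (0.30).

Do the two bonds at N6 change one after the other? On the sequence: the blind forecast that C8-N6 would change before C3-N6 along the path does not hold: along the path C3-N6 changes before C8-N6.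

What remains is the form of the profile as a whole: the forecast that the path would run in one stage holds: the path has a single stage.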